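`CC(C)/[CH:6]=[S+:9]/[O-:1].C[C:7](C1CC1)=[CH2:5]>>CC(C)[C@@H:6]1[S:9][O:1][C@:7](C)(C2CC2)[CH2:5]1`

`CC(C)/[CH:6]=[S+:9]/[O-:1].C[C:7](c1ccco1)=[CH2:5]>>CC(C)[C@@H:6]1[S:9][O:1][C@:7](C)(c2ccco2)[CH2:5]1`

Taken from left to right as drawn, the one reaction is a 1,3-dipolar cycloaddition of a sulfine (a thiocarbonyl oxide) to an alkene and so is the other.

The cyclopropyl member and the 2-furyl member start from the same sulfine, in which C6 carries an isopropyl group and a hydrogen and is double-bonded to S9, with a formal positive charge on S9 and a formal negative charge on O1. The other molecule on the left-hand side of each reaction is an alkene whose methylene end C5 is double-bonded to C7, and C7 bears a methyl group and the group that varies. On the right-hand side of each reaction stands one uncharged molecule, a five-membered ring running through C6, S9, O1, C7 and C5 and back to C6. Its new bonds are C6-C5 and O1-C7. C6-S9 drops to a single bond, C5-C7 drops to a single bond, and the formal charges on S9 and O1 are gone. The one changed group is a three-membered carbon ring in the cyclopropyl member; in the 2-furyl member it is a five-membered ring of four carbons and one oxygen, joined through the carbon next to that oxygen. On the left-hand side this group sits directly on the alkene carbon C7; on the right-hand side it sits on that same atom, now a ring carbon bonded to O1 and C5.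

Either member's reaction energy is a difference between the separate, relaxed molecules of the two sides: right-hand side less left-hand side; the reaction energies compared come from the single level B3LYP-D3(BJ)/def2-SVP, for the gas phase; two reaction energies within 1.0 kcal/mol of each other are too close to call; otherwise the more negative one is named as the lower; reactants and products keep the structures optimised at B3LYP-D3(BJ)/def2-SVP, where their harmonic frequencies are computed as well; free energy is meant at 298.15 K, with each molecule as an ideal gas at 1 atm; both reactions join two molecules into one; the entropy lost with the free motion of two molecules enters only the free energy, with a plus sign. The cyclopropyl member has a reaction energy of -47.6 kcal/mol in electronic energy, the 2-furyl member one of -41.2 kcal/mol; the difference comes to 6.4 kcal/mol, and the lower value belongs to the cyclopropyl member. The cyclopropyl member's reaction energy in free energy amounts to -28.7 kcal/mol, the 2-furyl member's to -22.6 kcal/mol: the cyclopropyl member is lower in reaction energy by 6.1 kcal/mol. On paper, the 2-furyl member's reaction forwards and the cyclopropyl member's backwards add up to an exchange, whose energy is the 2-furyl member's reaction energy less the cyclopropyl member's. Between electronic energy and free energy the shifts in reaction energy are +18.9 kcal/mol for the cyclopropyl member, +18.6 kcal/mol for the 2-furyl member: the difference goes from +6.4 kcal/mol to +6.1 kcal/mol, a change of 0.3 kcal/mol. Within the class (480 counted pairs from 376 reactions), the median shift of a reaction energy is 18.6 kcal/mol in size, the median change of a difference 0.5 kcal/mol; eight in ten differences change by 1.0 kcal/mol or less; ranking is possible in electronic energy for 374 pairs: in free energy the ranking comes out the same in 337, opposite in none, too close to call in 37; this pair is part of that count. In the case of one more pair from this class, the difference in electronic energy is kept as the estimate in free energy, with 1.0 kcal/mol either way covering eight cases out of ten; of the 374 ranked pairs the ranking survives in 337; single reaction energies are shifted at least twice as much, 18.6 kcal/mol against 0.5 kcal/mol in the median; what is measured is the change of the kind of energy, not the error of the harmonic treatment. This pair: a change of 0.3 kcal/mol in the difference, within the 1.0 kcal/mol that covers eight pairs in ten; in electronic energy as in free energy, the lower reaction energy belongs to the cyclopropyl member.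

How often such an estimate holds was counted on some computed cases of the class; for further cases it may hold less often.

The def2-SVP basis is too small for the bonds of oxidised sulfur. On the same geometries the more reliable ωB97M-V/def2-TZVP gives electronic reaction energies of -39.0 kcal/mol for the cyclopropyl member and -34.0 kcal/mol for the 2-furyl member.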